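Today you have one pair of starting molecules and two ways for them to join. Here is the pair: `[CH:4]#[N+:6][NH-:8]` and `CCOC(=O)[CH:9]=[C:7](C)C`. Read the nitrogen-containing molecule along its chain: C4 carries one hydrogen and a triple bond to N6, N6 carries a formal positive charge, and N8 carries one hydrogen and a formal negative charge. In the other molecule, C9 and C7 share a double bond; C9 bears the ethoxycarbonyl group and one hydrogen, and C7 bears two methyl groups.

What can these two do with each other? The chain offers its two ends, C4 and N8. The double bond offers its two carbons. Two pairings are possible, and the whole fork lies in that choice.

Pair C4 with C9 and N8 with C7, and you get `[CH:4]#[N+:6][NH-:8].CCOC(=O)[CH:9]=[C:7](C)C>>CCOC(=O)[C@@H:9]1[CH:4]=[N:6][NH:8][C:7]1(C)C`. Here C4-C9 forms and N8-C7 forms, and C9, the ethoxycarbonyl-bearing carbon, has its new bond to a carbon. Pair C4 with C7 and N8 with C9, and you get `[CH:4]#[N+:6][NH-:8].CCOC(=O)[CH:9]=[C:7](C)C>>CCOC(=O)[C@H:9]1[NH:8][N:6]=[CH:4][C:7]1(C)C`. Here C4-C7 forms and N8-C9 forms, and C9 has its new bond to a nitrogen. Each drawn product, `CCOC(=O)[C@@H:9]1[CH:4]=[N:6][NH:8][C:7]1(C)C` on one side and `CCOC(=O)[C@H:9]1[NH:8][N:6]=[CH:4][C:7]1(C)C` on the other, holds a ring of five atoms. The ring atoms are the same five; what differs is who sits next to whom. In each product, C9-C7 drops to a single bond, and C4-N6 is drawn as a double bond.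

Which questions does that leave open? How high is each barrier? How far have the new bonds come at each transition state? Do the two new bonds of a path keep pace?

Take the pairing of C4 with C9. At its saddle point the reacting atoms form a ring of five atoms, and the carbonyl group of the ester is s-cis: its oxygen is on the same side of its bond to C9 as the double bond C9-C7. What separates the reacting ends there? The optimised structure has lengths of 2.35 Å for C4-C9 and 2.31 Å for N8-C7 at the transition state of the ethoxycarbonyl-bearing carbon at carbon path. Those are distances, and for progress you need a scale. Bond orders are Wiberg bond orders in the IAO basis, at B3LYP-D3(BJ)/def2-SVP. On that scale, on average the two forming bonds stand at 25% of their change in bond order at the transition state of the ethoxycarbonyl-bearing carbon at carbon path.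

Now the pairing of C4 with C7. The ring of five reacting atoms and the s-cis carbonyl group come back here too, with the double bond written C7-C9. What do you find between the ends? In the calculation there are lengths of 2.19 Å for C4-C7 and 2.52 Å for N8-C9 at the transition state of the ethoxycarbonyl-bearing carbon at nitrogen path. And the progress? On average the two forming bonds stand at 25% of their change in bond order.

You now have two saddle points, and the next question is how high each one stands. The setting, unless another is named: electronic energy, ωB97M-V/def2-TZVP//B3LYP-D3(BJ)/def2-SVP, the gas phase, with a barrier measured from the separated molecules. Set the two paths side by side: going from the ethoxycarbonyl-bearing carbon at carbon path to the ethoxycarbonyl-bearing carbon at nitrogen path raises the barrier in electronic energy above the separated molecules at ωB97M-V/def2-TZVP//B3LYP-D3(BJ)/def2-SVP in the gas phase by 1.7 kcal/mol, from 6.7 kcal/mol to 8.4 kcal/mol. On the barrier, the ethoxycarbonyl-bearing carbon at carbon path is favoured over the ethoxycarbonyl-bearing carbon at nitrogen path, of the paths computed.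

What sets the two transition states apart? Begin with how evenly the two new bonds of each path move. The synchronicity at the transition state of the ethoxycarbonyl-bearing carbon at carbon path, 0.95, is larger than that at the transition state of the ethoxycarbonyl-bearing carbon at nitrogen path, 0.75. Look inside the pairing of C4 with C9: at the transition state of the ethoxycarbonyl-bearing carbon at carbon path, N8-C7 and C4-C9 are about equally far along. Where does each saddle point stand along its path? The transition state is early in both paths.

Turn to the other end of the paths, the relaxed products. The reaction energy in electronic energy between the separate, relaxed molecules of the two sides at ωB97M-V/def2-TZVP//B3LYP-D3(BJ)/def2-SVP in the gas phase on the ethoxycarbonyl-bearing carbon at nitrogen path, -64.3 kcal/mol, is higher than that on the ethoxycarbonyl-bearing carbon at carbon path, -65.9 kcal/mol. And how do the barriers look at the level that produced the geometries? The barrier in electronic energy above the separated molecules at B3LYP-D3(BJ)/def2-SVP in the gas phase on the ethoxycarbonyl-bearing carbon at nitrogen path, 4.8 kcal/mol, is higher than that on the ethoxycarbonyl-bearing carbon at carbon path, 3.6 kcal/mol.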